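The bonds to be made and changed can be read off the reaction as drawn: `Br/[CH:2]=[CH:4]/[CH:5]=[CH2:7].C[N:1]=[O:3]>>C[N:1]1[CH2:7][CH:5]=[CH:4][C@@H:2](Br)[O:3]1`. The step drawn here, read from left to right, is a hetero-Diels-Alder reaction of a diene with a heterodienophile. Two bonds have to be made, C7-N1 and C2-O3. None has to be broken outright: four bonds of the starting molecules stay in place and change their order. The diene is an open chain of four carbons, C2, C4, C5 and C7, with double bonds at C4-C2 and C7-C5, joined through the single bond C5-C4. C7 is a bare methylene end, with two hydrogens and no substituent. C2, the other end of the chain, bears one hydrogen and a bromine atom, and across the C4-C2 double bond the bromine stands trans to C5. C4 and C5 each bear one hydrogen. The heterodienophile is nitrosomethane, with a methyl group on N1 and a double bond from N1 to O3. Its nitrogen end bonds to the methylene end of the diene, and its oxygen end bonds to the carbon that bears the bromine. C4-C2 drops to a single bond, C7-C5 drops to a single bond, N1-O3 drops to a single bond, and C5-C4 rises to a double bond. At the saddle point the reacting atoms form a ring of six atoms, endo in shape. New in the product is a six-membered ring with a nitrogen-oxygen single bond and one carbon-carbon double bond; N1 keeps its methyl group, and C2 is now a stereocentre bearing bromine, hydrogen, O3 and C4. Geometries from B3LYP-D3(BJ)/def2-SVP; on them electronic energies in the gas phase, barriers from the separated molecules. Between B3LYP/def2-SVP and B3LYP-D3(BJ)/def2-SVP this step's barrier moves by -6.2 kcal/mol: from 9.9 kcal/mol to 3.7 kcal/mol. Eight of ten of the 638 steps of its class computed alike show a move between -8.9 kcal/mol and -6.0 kcal/mol, with a median of -7.2 kcal/mol: this step lies inside that span. In eight of ten or more of these steps the class's median, added to the barrier at B3LYP/def2-SVP, gave the barrier at B3LYP-D3(BJ)/def2-SVP to within 1.7 kcal/mol: on a next step of the class computed alike allow for that much. On this step itself 9.9 kcal/mol with the median added gives 2.7 kcal/mol, 1.0 kcal/mol from the 3.7 kcal/mol at B3LYP-D3(BJ)/def2-SVP: within that allowance. With the geometries unchanged, a better level, ωB97M-V/def2-TZVP, gives this step a barrier of 13.2 kcal/mol.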